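Notes to self on this one. The forecaster could see the structures, the bonds that change, the level and the medium, and it could see none of the calculation's numbers.

The step as drawn: `c12c(cccc1)CN(C(C[N:5](C)C)=N[C@]2(C)c1ccccc1)C.c1cc(F)ccc1[CH2:3][Br:2]>>c1(ccc(cc1)[CH2:3][N+:5](C)(C)CC1N(Cc2c(cccc2)[C@@](N=1)(C)c1ccccc1)C)F.[Br-:2]`

The step is an SN2 attack on an alkyl halide by a tertiary amine.

Reading the drawing: N5 carries two methyl groups and a methylene on the ring. C3 carries Br2, two hydrogens and the fluorinated ring. N5-C3 forms and C3-Br2 breaks. Neither reactant has a formal charge, and the products are a cation with the positive charge on N5 and a bromide anion.

The forecaster reasoned that N5 would attack C3 from the backside and expel bromide. It reasoned that the step would create charge from two neutral partners. The forecaster argued that only the mutual attraction of the ions would stabilise them, which should raise the barrier. The forecaster expected a strong stretch of C3-Br2 at the saddle. The benzylic position was expected to help, since the ring should tolerate a loose, cation-like centre at C3. Bromide was thought to be a good leaving group. The para fluorine was thought to have little net effect. The forecaster judged N5 to be slightly less nucleophilic next to the amidine. It reasoned that the amidine dipole would help to hold the departing bromide. The forecaster assumed that the large substrate would bind the fluorobenzyl bromide well. It reasoned that the collinear arrangement would give up part of that binding and that the barrier should rise with it. The forecaster expected a forming N5-C3 clearly longer than a finished bond.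

Now the calculation.

Energies and geometries were taken from OrbMol v2, a neural network potential.

Numbers mean gas-phase electronic energy, counted from the complex of both partners, if nothing else is said.

How high is the step? The computation yields a barrier of 24.9 kcal/mol. The blind forecast of 19.0 kcal/mol for the barrier came out 5.9 kcal/mol too low. The path was followed from one initial conformer.

Next, the look of the transition state. GFN2-xTB provided the Wiberg bond orders and the charges. The optimised structure shows N5-C3-Br2 at 159° at the saddle. The substrate has given up charge at the transition state, and the fluorobenzyl bromide has taken up charge at the transition state. The two changing bonds carry a bond order of 0.44 for C3-Br2 at the saddle and a bond order of 0.35 for N5-C3.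

Lengths of the breaking bond: the computed structures have a C3-Br2 separation of 1.97 Å at the reactant end of the path and C3-Br2 at 2.61 Å at the transition state. The guess of 2.50 Å for C3-Br2 ended up 0.11 Å too short.

For the forming bond, the calculation puts N5-C3 at 1.54 Å in the path's last minimum and N5-C3 at 1.99 Å at the transition state. The forecast of 2.10 Å for N5-C3 was 0.11 Å too long. The potential approximates ωB97M-V/def2-TZVPD.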